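The drawing `CSc1ccc([N:7]=[N+:4]=[N-:6])cc1.O=[N+]([O-])[CH:2]=[CH2:9]>>CSc1ccc([N:7]2[N:4]=[N:6][C@H:2]([N+](=O)[O-])[CH2:9]2)cc1` shows a nitro group sitting directly on C2, while C9 at the other end of the alkene is a plain methylene end. On the azide, N7 carries the benzene ring, whose opposite ring position bears a methylthio group, and N6 is the open terminus of the chain, with N4 between the two. The step drawn here, read from left to right, is a 1,3-dipolar cycloaddition of an azide to an alkene. Partner A is `CSc1ccc([N:7]=[N+:4]=[N-:6])cc1`, which bears N4, N6 and N7, and partner B is `[CH2:9]=[CH:2][N+](=O)[O-]`, which bears C2 and C9. Two bonds form, N7-C9 and N6-C2, and C9-C2 and N4-N7 each drop to a single bond. The product `CSc1ccc(N2C[C@@H]([N+](=O)[O-])N=N2)cc1` holds a five-membered ring. The nitro group ends on a ring carbon, and the benzene ring with its methylthio group ends on a ring nitrogen.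

From these structures alone, the forecaster reasoned that the sulfur-bearing ring would raise the filled orbitals of the azide and favour electron flow from azide to alkene. It reasoned that this would lower the barrier. The forecaster expected the cost of bringing two molecules together to add to the free-energy barrier. The forecaster judged C9 to be the electrophilic site of the alkene. It reasoned that attack on C9 would come from N7. N7-C9 should therefore be the shorter of the two forming bonds at the transition state, with N6-C2 the longer. The forecaster concluded that N7-C9 would be further along than N6-C2 at that point. The forecaster guessed a length for each forming bond, and it guessed a value for the barrier.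

How far apart are the reacting atoms at the saddle point? The optimised structure has 2.01 Å for N7-C9 and 2.20 Å for N6-C2 at the transition state. The forecast of 2.10 Å for N7-C9 came out 0.09 Å too long, which counts as a hit. As to N6-C2, the forecast of 2.40 Å for N6-C2 came out 0.20 Å too long. The product end of the path has N7-C9 measuring 1.46 Å at the product end of the path and N6-C2 measuring 1.48 Å.

Distances are one measure of progress, and bond orders are another. Charges are IAO charges and bond orders are Wiberg bond orders in the IAO basis, at B3LYP-D3(BJ)/def2-SVP. The bond order of N6-C2 at the transition state, 0.32, is smaller than that of N7-C9, 0.41. N7-C9 has covered 42% of the way to its product bond order at the transition state, and N6-C2 has covered 32% of the way to its product bond order. The blind forecast that N7-C9 would be further along than N6-C2 at the transition state has the numbers leaning in its favour: they put N7-C9 ahead, though not by enough on every measure for a firm call. Within the partners, the same structure carries a bond order of 1.48 for C9-C2 at the transition state and a bond order of 2.15 for N4-N6. Where does this place the saddle point on the path? The two forming bonds have made 37% of their change in bond order on average, and the saddle point is early. The path has a single stage, and the saddle point has a single imaginary frequency of 424i cm-1.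

Only now does the height of the climb come up. Unless something else is named, an energy here is a free energy (low modes after Grimme, 1 atm) at B3LYP-D3(BJ)/def2-TZVP on geometries from B3LYP-D3(BJ)/def2-SVP in the gas phase, and a barrier is counted from the separated molecules. The calculation gives a barrier in free energy (low modes after Grimme, 1 atm) above the separated molecules at B3LYP-D3(BJ)/def2-TZVP//B3LYP-D3(BJ)/def2-SVP in the gas phase that comes to 28.3 kcal/mol. The blind forecast of 23.0 kcal/mol for the barrier in free energy (low modes after Grimme, 1 atm) above the separated molecules at B3LYP-D3(BJ)/def2-TZVP//B3LYP-D3(BJ)/def2-SVP in the gas phase came out 5.3 kcal/mol too low. What does it cost to bend each partner into shape? Split by partner, the 21.6 kcal/mol of electronic energy to distort partner A, the 8.1 kcal/mol of electronic energy to distort partner B and the electronic interaction energy of -20.1 kcal/mol between them add up to the barrier of 9.6 kcal/mol in electronic energy above the separated molecules at B3LYP-D3(BJ)/def2-SVP in the gas phase. At the end of the step stands a reaction energy of -2.4 kcal/mol in free energy (low modes after Grimme, 1 atm) between the separate, relaxed molecules of the two sides at B3LYP-D3(BJ)/def2-TZVP//B3LYP-D3(BJ)/def2-SVP in the gas phase. For steps of this kind the more reliable ωB97M-V/def2-TZVP puts the reaction energy about 10 kcal/mol lower than B3LYP-D3(BJ)/def2-TZVP does, which would make it about -12 kcal/mol in free energy for this step.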